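Start with what is drawn: `CC[S:4][O:5][CH2:1][C:6]#[C:8]C>>CC[S@:4]([C:8](C)=[C:6]=[CH2:1])=[O:5]`. What sits on the reacting atoms? S4 carries an ethyl group and is bonded to O5. O5 is bonded to the methylene carbon C1, and C1 is joined to the alkyne carbon C6. At the far end of the alkyne, C8 bears a methyl group.

The step drawn here, read from left to right, is a [2,3]-sigmatropic rearrangement of a propargylic sulfenate to an allenyl sulfoxide.

Which bonds change? C8-S4 forms and C1-O5 breaks. C6-C1 gains double-bond character, and so does O5-S4. C8-C6 is drawn triple on the left and double on the right. At the transition state the reacting atoms form a ring of five atoms.

What would you expect from these structures alone? The forecaster pictured a well-organized cyclic transition state, and it expected an easy climb. The forecaster reasoned that the polarizable sulfur would reach the alkyne terminus readily. For the overall energy, the forecaster expected the weak sulfur-oxygen single bond to give way to a much stronger sulfoxide linkage. It thought that trade would be the main driving force. It reasoned that making the allene would cost a little of that gain. The forecaster concluded that the step should be clearly exothermic.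

Now, how high is the climb? Barriers are counted from the reactant at its lowest located minimum; unless something else is named they are given in electronic energy, in the gas phase, at ωB97M-V/def2-TZVP//B3LYP-D3(BJ)/def2-SVP. For this step the calculation arrives at a barrier in electronic energy above the reactant at its lowest located minimum at ωB97M-V/def2-TZVP//B3LYP-D3(BJ)/def2-SVP in the gas phase that comes to 24.1 kcal/mol. As for the height of the climb, the blind forecast of 18.0 kcal/mol for the barrier in electronic energy above the reactant at its lowest located minimum at ωB97M-V/def2-TZVP//B3LYP-D3(BJ)/def2-SVP in the gas phase came out 6.1 kcal/mol too low.

What happens when you change the level of theory? Keeping the structures of the saddle point and of the minima on both sides as B3LYP-D3(BJ)/def2-SVP gave them, the barrier in electronic energy above the reactant at its lowest located minimum in the gas phase is 23.2 kcal/mol at B3LYP-D3(BJ)/def2-SVP, 30.5 kcal/mol at M06-2X/6-31G(d), 27.4 kcal/mol at ωB97X-D/6-311+G(d,p), 30.0 kcal/mol at ωB97X-D/def2-SVP and 24.1 kcal/mol at ωB97M-V/def2-TZVP. Take the shifts one at a time. Set against B3LYP-D3(BJ)/def2-SVP, M06-2X/6-31G(d)//B3LYP-D3(BJ)/def2-SVP raises the barrier, counted from the reactant at its lowest located minimum, by 7.3 kcal/mol, both in electronic energy in the gas phase. Next in the row, set against B3LYP-D3(BJ)/def2-SVP, ωB97X-D/def2-SVP//B3LYP-D3(BJ)/def2-SVP raises the barrier, counted from the reactant at its lowest located minimum, by 6.8 kcal/mol, both in electronic energy in the gas phase. And the third shift? Set against B3LYP-D3(BJ)/def2-SVP, ωB97X-D/6-311+G(d,p)//B3LYP-D3(BJ)/def2-SVP raises the barrier, counted from the reactant at its lowest located minimum, by 4.2 kcal/mol, both in electronic energy in the gas phase.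

Last, what happens once a continuum surrounds the molecules? Going from the gas phase to a conductor-like polarizable continuum model of acetonitrile at B3LYP-D3(BJ)/def2-SVP, in electronic energy, moves the barrier, counted from the reactant at its lowest located minimum, by 0.6 kcal/mol, which counts as about the same. One more model of that solvent: going from the gas phase to the SMD (solvation model based on density) continuum model of acetonitrile at B3LYP-D3(BJ)/def2-SVP, in electronic energy, moves the barrier, counted from the reactant at its lowest located minimum, by 0.1 kcal/mol, which counts as about the same. Now the second solvent: going from the gas phase to a conductor-like polarizable continuum model of toluene at B3LYP-D3(BJ)/def2-SVP, in electronic energy, moves the barrier, counted from the reactant at its lowest located minimum, by 0.3 kcal/mol, which counts as about the same. And its other model: going from the gas phase to the SMD (solvation model based on density) continuum model of toluene at B3LYP-D3(BJ)/def2-SVP, in electronic energy, moves the barrier, counted from the reactant at its lowest located minimum, by 0.3 kcal/mol, which counts as about the same.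

Where does the step lead? The path ends with a reaction energy in electronic energy between the minima at the two ends of the path at ωB97M-V/def2-TZVP//B3LYP-D3(BJ)/def2-SVP in the gas phase that comes to -0.5 kcal/mol. The geometry's own level gives a reaction energy in electronic energy between the minima at the two ends of the path at B3LYP-D3(BJ)/def2-SVP in the gas phase that comes to 8.7 kcal/mol. Next comes a reaction energy in electronic energy between the separate, relaxed molecules of the two sides at ωB97M-V/def2-TZVP//B3LYP-D3(BJ)/def2-SVP in the gas phase that comes to -1.2 kcal/mol. The blind forecast of -21.0 kcal/mol for the reaction energy in electronic energy between the separate, relaxed molecules of the two sides at ωB97M-V/def2-TZVP//B3LYP-D3(BJ)/def2-SVP in the gas phase came out 19.8 kcal/mol too low.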